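Which bonds have to be made and broken in `C[C:5]1=[CH:6][CH2:3][CH:7]=[C:1](c2ccco2)[CH2:8]1>>C[c:5]1[cH:6][cH:3][cH:7][c:1](-c2ccco2)[cH:8]1.[H][H]`? The step drawn here, read from left to right, is a loss of dihydrogen from a cyclohexa-1,4-diene to an arene. You make one bond, H3-H8, and you break two, H3-C3 and C8-H8. What do you have on the left? One molecule, a six-membered carbon ring with double bonds at C5-C6 and C1-C7. Between those double bonds lie the two methylene carbons, C3 and C8; each holds two hydrogens, with H3 on C3 and H8 on C8. And what stands beside the reacting carbons? C3 has the ring carbons C6 and C7 as neighbours, each of them carrying one hydrogen. C8 has C5 and C1 as neighbours: C5 bears a methyl group, and C1 bears a furan ring, joined through the furan carbon next to its oxygen. What do you have on the right? Two molecules. One is dihydrogen, made of H3 and H8. The other is a benzene ring with the methyl group on C5 and the furan ring on C1, and C8 lies between those two carbons. In that ring C3 and C8 each carry one hydrogen, and C3-C6, C3-C7, C5-C8 and C8-C1, drawn single on the left, gain double-bond character. Electronic energies in the gas phase are used throughout; a reaction energy is the difference between the separate, relaxed molecules of the two sides; one set of geometries, optimised at B3LYP-D3(BJ)/def2-SVP, serves both levels. At B3LYP/def2-SVP this step's reaction energy is -0.4 kcal/mol; at B3LYP-D3(BJ)/def2-SVP it is 1.0 kcal/mol; the shift is +1.4 kcal/mol; so the reaction energy changes sign with the level. Among the 117 steps counted for this class, shifts run from +1.2 kcal/mol to +1.9 kcal/mol in eight cases of ten, with a median of +1.3 kcal/mol; among those counted, this step lies inside that span. Given a further step of the class, the class's rule gives its reaction energy at B3LYP-D3(BJ)/def2-SVP as the one at B3LYP/def2-SVP plus 1.3 kcal/mol, allowing 0.6 kcal/mol, that span's farthest reach from its median; such a margin covers the move from one level to the other and says nothing of the error left at the second. Worked on this step, -0.4 kcal/mol plus 1.3 kcal/mol makes 0.9 kcal/mol; the value computed at B3LYP-D3(BJ)/def2-SVP is 1.0 kcal/mol, a gap of 0.1 kcal/mol, inside the margin.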